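Look at which groups sit on or next to the reacting atoms in this reaction: `C=CC[N+:7](=[CH2:5])[O-:3].FC(F)(F)C(F)(F)[CH:9]=[CH2:4]>>C=CC[N:7]1[CH2:5][CH2:4][C@@H:9](C(F)(F)C(F)(F)F)[O:3]1`. What does the nitrone carry? N7 bears an allyl group, a chain of three carbons with a double bond of its own, and that double bond stands unchanged on both sides of the arrow. N7 is also bonded to O3 and to the methylene carbon C5. As drawn, C5 is double-bonded to N7, N7 has a formal positive charge and O3 a formal negative charge. And the alkene? Its double bond joins the terminal methylene carbon C4 to C9, and C9 bears one hydrogen and a pentafluoroethyl group, with all five fluorines on the two carbons of that group.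

Which ends join up? Read the product: `C=CC[N:7]1[CH2:5][CH2:4][C@@H:9](C(F)(F)C(F)(F)F)[O:3]1`. C5 is now bonded to C4, and O3 is bonded to C9. So C5-C4 forms and O3-C9 forms: two new bonds, one at each end of the oxygen, nitrogen and carbon unit. C5-N7 drops to a single bond, and C4-C9 drops to a single bond. What do you get from that? A five-membered ring of O3, N7, C5, C4 and C9, with no formal charges left. The allyl group stays on the ring nitrogen, and the pentafluoroethyl group now stands on the ring carbon bonded to O3, which is a stereocentre as drawn. At the saddle point the reacting atoms form a ring of five atoms, and the shape is endo.

How high is the pass to that saddle point? No structure was relaxed in a solvent: each number there rests on single points at the gas-phase geometries and is set against the gas phase; energies are electronic, at B3LYP-D3(BJ)/def2-SVP, the barrier counted from the complex of the two partners; 0.5 kcal/mol or less counts as about the same. The calculation finds a barrier of 10.3 kcal/mol in the gas phase. In acetonitrile the conductor-like model raises the barrier by 1.1 kcal/mol and SMD lowers it by 0.1 kcal/mol: the second counts as about the same as in the gas phase. In toluene the conductor-like model raises the barrier by 0.6 kcal/mol and SMD lowers it by 0.2 kcal/mol: the second counts as about the same as in the gas phase. In the conductor-like model the barrier comes out about the same in acetonitrile and in toluene: 0.5 kcal/mol apart. Charges are IAO charges. The labelled atoms are O3, N7 and C5 of the nitrone and C9 and C4 of the alkene: at them C5-C4 and O3-C9 form, C5-N7 and C4-C9 drop to single bonds, and N7-O3 is drawn single on both sides. Signs aside, the labelled atoms bear 0.26 e less charge at the transition state than at the reactant end of the path. Take 100 steps computed alike whose labelled atoms bear over 0.10 e less charge, signs aside, at the transition state: acetonitrile in the conductor-like model lowers the barrier in 31 of them, leaves it about the same in 36 and raises it in 33; this step is among the 33 with the higher barrier; in SMD acetonitrile leaves this step's barrier about the same.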